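`C[C:1]#[N+:2][O-:3].O=[N+]([O-])c1ccc([N:8]=[C:5]=O)cc1`

Start with the ring of five atoms in which the bonds change: C1, N2, O3, N8 and C5. You have them here in the reaction as drawn: `C[C:1]#[N+:2][O-:3].O=[N+]([O-])c1ccc([N:8]=[C:5]=O)cc1>>C[c:1]1[n:2][o:3][n:8](-c2ccc([N+](=O)[O-])cc2)[c:5]1=O`. The step drawn here, read from left to right, is a 1,3-dipolar cycloaddition of a nitrile oxide to an isocyanate. This way round at the carbon-nitrogen double bond is one of several ways in which these two partners could add: at either double bond of the isocyanate group, and either way round at each; calculation alone does not settle which way such partners take in an experiment.

Now read the two partners atom by atom. In `C[C:1]#[N+:2][O-:3]` a methyl group sits on C1, a triple bond joins C1 to N2, and O3 hangs on N2, with a positive formal charge on N2 and a negative one on O3. In `O=[C:5]=[N:8]c1ccc([N+](=O)[O-])cc1` N8 carries the benzene ring with its nitro group, and C5 stands between N8 and an oxygen, with a double bond to each. Now compare `C[c:1]1[n:2][o:3][n:8](-c2ccc([N+](=O)[O-])cc2)[c:5]1=O`. Two bonds form, C1-C5 and O3-N8, and the five atoms close into a ring. C1 keeps its methyl group, C5 keeps its oxygen as a carbonyl group, and N8 keeps the benzene ring. C5-N8 drops to a single bond, and C1-N2 drops to a double bond. That much you can read off the drawing; the rest is for the calculation.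

Two conventions for the numbers: unless something else is named, barriers are counted from the complex of the two partners and given in electronic energy, in the gas phase, at B3LYP-D3(BJ)/def2-SVP. Bond orders are Wiberg bond orders in the IAO basis.

Now you can follow the path from the reactant end. Put your eye on C1-C5 and O3-N8 along the computed path: 23% into the stretch of the path in which the bonds change, the electronic energy at B3LYP-D3(BJ)/def2-SVP in the gas phase stands at 31.5 kcal/mol above the complex of the two partners; C1-C5 is 1.94 Å long (bond order 0.35), O3-N8 is 2.46 Å long (0.08). Where does the transition state lie? The transition state lies at 35% of the stretch of the path in which the bonds change. How high is it? The calculation gives a barrier of 34.1 kcal/mol at B3LYP-D3(BJ)/def2-SVP in the gas phase, in electronic energy, above the complex of the two partners. Beside it stands a barrier of 40.0 kcal/mol at ωB97M-V/def2-TZVP//B3LYP-D3(BJ)/def2-SVP in the gas phase, in electronic energy, above the complex of the two partners. Early or late, then? Early or late is judged here by the bond orders: on average the two forming bonds have come 38% of their way at the transition state (early under 40%, late over 60%), which makes it early; the place on the way, in per cent of the stretch, is a second measure.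

Which of the two new bonds has come further at the transition state? C1-C5 is further along than O3-N8 at the transition state. And do the two bonds change together, or one after the other? Along the path C1-C5 changes before O3-N8. At what point of the stretch has each bond made half of its change? C1-C5 has made half of its change by 31% of the stretch of the path in which the bonds change, and O3-N8 has made half of its change by 65% of that stretch. Along the path the bonds change in one stage.

Now look at O3-N8 once more: 74% into the stretch of the path in which the bonds change, the electronic energy at B3LYP-D3(BJ)/def2-SVP in the gas phase stands at 22.8 kcal/mol above the complex of the two partners; C1-C5 is 1.51 Å long (bond order 0.96), O3-N8 is 1.90 Å long (0.58). At 74% of that stretch the path is not yet at its end: the energy there lies 23.7 kcal/mol above the minimum at the product end of the path. The step comes out with a reaction energy of -0.9 kcal/mol at B3LYP-D3(BJ)/def2-SVP in the gas phase, in electronic energy, between the minima at the two ends of the path.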